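`N#C[C:4]1=[C:7](c2ccoc2)[C@@H:6]2O[C@H:9]1[CH:3]=[CH:1]2>>N#C[c:4]1[c:7](-c2ccoc2)[cH:6]o[cH:9]1.[CH:1]#[CH:3]`

`N#C[C:4]1=[C:7](c2ccccc2F)[C@H:6]2O[C@@H:9]1[CH:3]=[CH:1]2>>N#C[c:4]1[c:7](-c2ccccc2F)[cH:6]o[cH:9]1.[CH:1]#[CH:3]`

Taken from left to right as drawn, each of the two reactions is a retro-Diels-Alder loss of an alkyne from a 7-oxanorbornadiene to a furan.

The single change between the two structures is the group on C7: a 3-furyl ring in the 3-furyl member, a 2-fluorophenyl ring in the 2-fluorophenyl member. On the left-hand side of each reaction stands one bicyclic molecule, in which the ring oxygen spans C6 and C9, C4 carries the cyano group, and C1 and C3 form a two-carbon bridge between C6 and C9 with the double bond C3-C1. On the right-hand side stand two molecules: a furan whose five ring atoms are C4, C7, C6, C9 and the oxygen, and ethyne, made up of C1 and C3. In both members, the bonds C6-C1 and C9-C3 are gone on the right-hand side, and this separates the two molecules. C3-C1, drawn double on the left, is a triple bond on the right. In the furan, written with alternating bonds, C6-C7 and C4-C9 are double bonds, single on the left, and C7-C4, double on the left, drops to a single bond. The changed group is bonded to C7 on both sides through a carbon of its own ring. C7 is itself an atom whose bonds change: on the left it is an end of the double bond C7-C4, on the right an end of the double bond C6-C7. It stands next to C6, one end of C6-C1, and two bonds from C9, one end of C9-C3. On the right-hand side the group belongs to the furan; ethyne has no part of it.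

Both reaction energies are defined alike: the difference between the separate, relaxed molecules of the two sides, with the left-hand side subtracted; the same structures, those optimised in the gas phase, are used in both media; the four reaction energies are electronic energies, computed at B3LYP-D3(BJ)/def2-SVP; which member has the lower, that is the more negative, reaction energy is said only for differences above 1.0 kcal/mol. The 3-furyl member has a reaction energy of 20.0 kcal/mol in the gas phase, the 2-fluorophenyl member one of 19.4 kcal/mol, 0.6 kcal/mol from each other: no lower member is named. In a conductor-like polarizable continuum model of acetonitrile, 19.4 kcal/mol is computed as the reaction energy of the 3-furyl member, 18.2 kcal/mol as that of the 2-fluorophenyl member: a difference of 1.2 kcal/mol, and the 2-fluorophenyl member lies lower. Subtracting the 3-furyl member's reaction energy from the 2-fluorophenyl member's gives the energy of a formal exchange: the 2-fluorophenyl member's reaction forwards, the 3-furyl member's backwards. The 3-furyl member's reaction energy shifts by -0.6 kcal/mol between the gas phase and the conductor-like model of acetonitrile; the 2-fluorophenyl member's shifts by -1.2 kcal/mol; with its sign, the difference is -0.6 kcal/mol before and -1.2 kcal/mol after the change, 0.6 kcal/mol apart. For this class the count runs over 202 pairs, which draw on 157 reactions: this change of medium shifts a reaction energy by 1.0 kcal/mol and the difference within a pair by 0.4 kcal/mol, median sizes; in eight pairs out of ten the difference changes by at most 0.8 kcal/mol; 108 pairs can be ranked in the gas phase, and in the conductor-like model of acetonitrile the ranking is unchanged in 99, reversed in none and lost, as too close, in 9; this pair is one of the pairs counted for the class. Given a further pair from this class, take the difference in the conductor-like model of acetonitrile to be its value in the gas phase: within 0.8 kcal/mol of that value eight times out of ten; the ranking is kept in 99 of 108 ranked pairs; for a single reaction energy the median shift is 1.0 kcal/mol: at least twice a difference's 0.4 kcal/mol; the counts compare one setting with the other and give no verdict on the continuum model. In this pair the difference changes by 0.6 kcal/mol, within the rule's 0.8 kcal/mol; and a ranking is possible in the conductor-like model of acetonitrile (the 2-fluorophenyl member lower) but not in the gas phase.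

How often such an estimate holds was counted on some computed cases of the class; for further cases it may hold less often.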